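Start with what is drawn. The diene `Br[c:1]1[cH:5][cH:6]o[cH:2]1` is a five-membered ring with one oxygen, and its bromine stands on C1, next to C2. The partner `O=C/[CH:8]=[CH:3]/C(F)(F)F` carries the aldehyde group on C8 and the trifluoromethyl group on C3. C6-C3 forms and C2-C8 forms, so the ring oxygen ends as a bridge in `O=C[C@H:8]1[C@H:3](C(F)(F)F)[C@H:6]2[CH:5]=[C:1](Br)[C@@H:2]1O2`. C6-C5, C1-C2 and C3-C8 each drop to a single bond, and C5-C1 rises to a double bond. The reacting atoms form a ring of six at the transition state, which is endo with the enal s-cis.

The forecaster reasoned that the furan ring would give up its special ring stabilisation at a cost. It expected the barrier to sit above that of an open-chain diene for that reason, and it expected the energy released to stay limited. The forecaster thought that the aldehyde and trifluoromethyl groups would both pull density from the double bond and should bring the barrier down. The bromine was thought to give the rate no help.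

Now to energies, and the convention comes with them: barriers are counted from the separated molecules; unless something else is named they are given in electronic energy, in the gas phase, at ωB97M-V/def2-TZVP//B3LYP-D3(BJ)/def2-SVP. For the saddle point the calculation gives a barrier of 15.0 kcal/mol in electronic energy above the separated molecules at ωB97M-V/def2-TZVP//B3LYP-D3(BJ)/def2-SVP in the gas phase. The blind forecast of 18.0 kcal/mol for the barrier in electronic energy above the separated molecules at ωB97M-V/def2-TZVP//B3LYP-D3(BJ)/def2-SVP in the gas phase was 3.0 kcal/mol too high. Across the whole step it finds a -18.1 kcal/mol reaction energy in electronic energy between the separate, relaxed molecules of the two sides at ωB97M-V/def2-TZVP//B3LYP-D3(BJ)/def2-SVP in the gas phase. On that side of the ledger, the blind forecast of -12.0 kcal/mol for the reaction energy in electronic energy between the separate, relaxed molecules of the two sides at ωB97M-V/def2-TZVP//B3LYP-D3(BJ)/def2-SVP in the gas phase was 6.1 kcal/mol too high.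

The same saddle point can be quoted in other kinds of energy. With zero-point energy it becomes a barrier of 16.2 kcal/mol in electronic energy with zero-point energy above the separated molecules at ωB97M-V/def2-TZVP//B3LYP-D3(BJ)/def2-SVP in the gas phase. As enthalpy it is a barrier of 15.6 kcal/mol in enthalpy above the separated molecules at ωB97M-V/def2-TZVP//B3LYP-D3(BJ)/def2-SVP in the gas phase. The harmonic free energy comes out as a barrier of 30.1 kcal/mol in free energy (harmonic, 1 atm) above the separated molecules at ωB97M-V/def2-TZVP//B3LYP-D3(BJ)/def2-SVP in the gas phase. Soft vibrations can be handled after Grimme: the entropy of each vibration is placed between that of a harmonic oscillator and that of a free rotor, nearer the rotor the softer the vibration, while zero-point energy and enthalpy stay harmonic. Treated that way, the step has a barrier of 30.8 kcal/mol in free energy (low modes after Grimme, 1 atm) above the separated molecules at ωB97M-V/def2-TZVP//B3LYP-D3(BJ)/def2-SVP in the gas phase. At the other standard state the same treatment leaves a barrier of 28.9 kcal/mol in free energy (low modes after Grimme, 1 M) above the separated molecules at ωB97M-V/def2-TZVP//B3LYP-D3(BJ)/def2-SVP in the gas phase.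

Next, other levels on the same geometries: the barrier in electronic energy above the separated molecules in the gas phase, always with the saddle point and the minima on both sides as optimised at B3LYP-D3(BJ)/def2-SVP, comes to 9.9 kcal/mol at B3LYP-D3(BJ)/def2-SVP, 19.9 kcal/mol at B3LYP/6-31G(d), 11.0 kcal/mol at PBE0-D3(BJ)/def2-TZVP and 15.0 kcal/mol at ωB97M-V/def2-TZVP. Solvent models come at the end. Going from the gas phase to the SMD (solvation model based on density) continuum model of toluene at B3LYP-D3(BJ)/def2-SVP, in electronic energy, moves the barrier, counted from the separated molecules, by 0.5 kcal/mol, which counts as about the same. Going from the gas phase to the SMD (solvation model based on density) continuum model of acetonitrile at B3LYP-D3(BJ)/def2-SVP, in electronic energy, moves the barrier, counted from the separated molecules, by 0.1 kcal/mol, which counts as about the same.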